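`COC(=O)c1cccc([C:2]#[N+:5][S-:9])c1.Cl[C:1]#[CH:7]`

Two bonds have to be made, C2-C7 and S9-C1, and none has to be broken: look for those atoms in the reaction as drawn, `COC(=O)c1cccc([C:2]#[N+:5][S-:9])c1.Cl[C:1]#[CH:7]>>COC(=O)c1cccc(-[c:2]2[n:5][s:9][c:1](Cl)[cH:7]2)c1`. The step drawn here, read from left to right, is a 1,3-dipolar cycloaddition of a nitrile sulfide to an alkyne.

What are the two molecules? One is a benzene ring with two substituents, and a single ring carbon with its hydrogen stands between them. One substituent is a methyl ester group. The other is a chain of three atoms, C2, N5 and S9. C2 carries the benzene ring and is joined to N5 by a triple bond. N5 bears a formal positive charge. S9 stands at the end of the chain, bonded to N5 alone, and bears a formal negative charge.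

The second molecule is chloroethyne. C1 and C7 are joined by a triple bond, C1 bears the chlorine and C7 bears the hydrogen.

Which end of the alkyne goes where? C7, the carbon with the hydrogen, forms the new bond to C2. C1, the carbon with the chlorine, forms the new bond to S9.

And the two triple bonds, C2-N5 and C7-C1? Each still links the same two atoms on the right of the arrow, now as a bond of the new ring.

What is new in the product? A five-membered ring of C2, N5, S9, C1 and C7 closes through C2-C7 and S9-C1. C2 now bears the benzene ring with its ester group, C1 the chlorine and C7 the hydrogen, while N5 and S9 carry no formal charge.

Counted from the separated molecules; in this class two molecules meet at the saddle point; all at B3LYP-D3(BJ)/def2-SVP in the gas phase, the geometries and harmonic frequencies too. The energy that vibrations keep at absolute zero, the zero-point energy, differs between starting point and saddle point: that difference is added. 8.3 kcal/mol in electronic energy, 8.5 kcal/mol with zero-point energy: a correction of +0.2 kcal/mol. In the 337 reactions counted for this class the median correction is +0.5 kcal/mol, four in five from +0.3 kcal/mol to +0.8 kcal/mol. A margin of 0.3 kcal/mol around the electronic barrier plus 0.5 kcal/mol took in at least four in five of these reactions: keep it for a further reaction. 8.3 kcal/mol plus 0.5 kcal/mol makes 8.8 kcal/mol; computed: 8.5 kcal/mol; the gap, 0.3 kcal/mol, lies inside the margin.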